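Let us put the step on the board and read it from left to right: `CC[C@:1]1(c2ccccc2F)[CH2:8][C:7](=O)[O:9]1>>CC[C:1](c1ccccc1F)=[O:9].O=[C:7]=[CH2:8]`. The forecaster pictured a strongly polar path, with the two breaking bonds badly out of step. We hold on to that thought for a moment and read what is drawn.

The left side is a lactone built on a four-membered ring, with one oxygen among the ring atoms. C1 carries an ethyl group and an ortho-fluorophenyl ring, and it is bonded to O9 and to the methylene carbon C8. C7 carries the carbonyl oxygen outside the ring, and it is bonded to O9 and to C8. On the right side, O9 stands on C1 as the ketone oxygen, while C7 and C8 leave as ketene. C8-C1 breaks and O9-C7 breaks. C8-C7 rises to a double bond, and C1-O9 rises to a double bond. The step drawn here, read from left to right, is a [2+2] cycloreversion of a beta-lactone to a ketene and a carbonyl compound.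

Now we can follow the forecaster's line of thought. The forecaster reasoned that C1 would become electron-poor as C8-C1 stretched. It expected the aryl ring and the lone pair of O9 to support that centre. C8 should become electron-rich, and the forecaster argued that the carbonyl at C7 would spread that negative charge. The forecaster judged that both ends of the polarised ring would be comfortable. That should leave C8-C1 largely broken at the transition state, while O9-C7 would have only begun to stretch. The forecaster guessed a length for each of these two bonds from that picture. The forecaster inferred that the barrier would still carry a heavy bill. Two sigma bonds would have to be cleaved and ketene would have to be made, and it reasoned that no solvent would be there to ease a polarised transition state. The forecaster expected the overall energy to be close to balanced or somewhat uphill. The forecaster concluded that the transition state would be central, since one bond would be largely broken and the other barely started.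

So let us go to the calculation, and begin with geometry. We take the ring bond that joins C1 to the methylene carbon. The optimised path opens with C8-C1 measuring 1.55 Å at the reactant end of the path and moves on to C8-C1 measuring 2.40 Å at the transition state. The forecast of 2.20 Å for C8-C1 is 0.20 Å shorter than the calculated value. Now the ring bond from O9 to the carbonyl carbon. Here the path opens with O9-C7 measuring 1.37 Å at the reactant end of the path and moves on to O9-C7 measuring 1.60 Å at the transition state. The forecast of 1.75 Å for O9-C7 is 0.15 Å longer than the calculated value and counts as a hit.

Lengths alone leave us short of a measure of progress, so we turn to the electrons. By bond order is meant the Wiberg bond order in the IAO basis, by charge the IAO charge, at B3LYP-D3(BJ)/def2-SVP. For the two bonds that break, the calculation has a C8-C1 bond order of 0.30 at the transition state and an O9-C7 bond order of 0.62. For the two bonds drawn double on the right, we write down a C8-C7 bond order of 1.36 and a C1-O9 bond order of 1.26. How far has each breaking bond gone? C8-C1 has made 69% of its change in bond order, and O9-C7 has made 40% of its change in bond order. At the transition state, C8-C1 is further along than O9-C7. The board also takes a synchronicity of 0.74 at the transition state. Along the path the bonds change in one stage. On average the two breaking bonds stand at 55% of their change in bond order at the transition state. The blind forecast that the transition state would be central holds: the transition state is central.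

That leaves the energy, and we need to fix our convention for it. Barriers are counted from the reactant at its lowest located minimum; unless something else is named they are given in electronic energy, in the gas phase, at ωB97M-V/def2-TZVP//B3LYP-D3(BJ)/def2-SVP. Between the two sides of the step stands a 29.3 kcal/mol reaction energy in electronic energy between the separate, relaxed molecules of the two sides at ωB97M-V/def2-TZVP//B3LYP-D3(BJ)/def2-SVP in the gas phase. Counted this way and at this level, the step lies further uphill than the forecaster expected. And how high is the climb to the transition state? Across the functionals on our list, with the saddle point and the minima on both sides kept as optimised at B3LYP-D3(BJ)/def2-SVP, the barrier in electronic energy above the reactant at its lowest located minimum in the gas phase comes to 49.3 kcal/mol at B3LYP-D3(BJ)/def2-SVP, 49.6 kcal/mol at B3LYP-D3(BJ)/6-31G(d), 53.1 kcal/mol at PBE0-D3(BJ)/def2-TZVP, 56.9 kcal/mol at ωB97X-D/def2-TZVP and 56.2 kcal/mol at ωB97M-V/def2-TZVP. The blind forecast of 40.0 kcal/mol for the barrier in electronic energy above the reactant at its lowest located minimum at ωB97M-V/def2-TZVP//B3LYP-D3(BJ)/def2-SVP in the gas phase lies 16.2 kcal/mol under the calculated value.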